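On seeing `C/[N:6]=[CH:2]/[CH:1]=[CH:4]\[O:7][C:8](=O)c1cccc([N+](=O)[O-])c1>>C[N:6](/[CH:2]=[CH:1]\[CH:4]=[O:7])[C:8](=O)c1cccc([N+](=O)[O-])c1`, the forecaster thought of N6 attacking the carbonyl carbon C8 while O7 let go.

The step drawn here, read from left to right, is a 1,5-shift of an acyl group from oxygen to nitrogen.

What do the structures themselves say? On the left, N6 carries a methyl group and a double bond to C2, C1 is double-bonded to C4, and O7 joins C4 to the carbonyl carbon C8, which bears an aryl ring with a nitro group. On the right, N6 carries the methyl group, C2 and C8, and O7 is the oxygen of an aldehyde at C4. So N6-C8 forms and O7-C8 breaks. Along the chain, N6-C2 drops to a single bond, C2-C1 rises to a double bond, C1-C4 drops to a single bond and C4-O7 rises to a double bond. The methyl group and the aryl ring stay where they are on both sides of the drawing.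

How hard should this shift be? The forecaster reasoned that the nitro group would make C8 more electrophilic and that the departing oxygen would be a better leaving group. It thought the methyl group on N6 would keep that nitrogen reasonably nucleophilic. It reasoned that the double-bond geometries would hold N6 and O7 on the same side, and that no contortion would be needed. The forecaster concluded that the barrier would be set by an imine nitrogen of modest nucleophilicity attacking an activated ester.

And how should the transition state look? The forecaster pictured the carbonyl carbon as briefly near tetrahedral. It argued that both partial bonds would have to be substantially formed for the carbonyl to be stabilized. It concluded that the transition state would be central. It judged that the bond from N6 to C8 would still be somewhat longer than the bond from O7 to C8, and it expected O7-C8 to be clearly stretched.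

The height of the climb is the first thing to settle, and an energy needs its terms: the level is ωB97M-V/def2-TZVP//B3LYP-D3(BJ)/def2-SVP in the gas phase and the energies are given in electronic energy, unless something else is named; a barrier is counted from the reactant at its lowest located minimum. For the passage of the acyl group from O7 to N6, the calculation gives a barrier of 11.8 kcal/mol in electronic energy above the reactant at its lowest located minimum at ωB97M-V/def2-TZVP//B3LYP-D3(BJ)/def2-SVP in the gas phase. The blind forecast of 24.0 kcal/mol for the barrier in electronic energy above the reactant at its lowest located minimum at ωB97M-V/def2-TZVP//B3LYP-D3(BJ)/def2-SVP in the gas phase lies 12.2 kcal/mol over the calculated value.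

Next come the two bonds that carry the acyl group, starting with the one to nitrogen. The optimised structures have N6-C8 measuring 1.42 Å at the product end of the path and N6-C8 measuring 1.84 Å at the transition state. The forecast of 2.02 Å for N6-C8 is 0.18 Å longer than the calculated value.

On the oxygen side, the path starts from O7-C8 measuring 1.37 Å at the reactant end of the path and passes through O7-C8 measuring 1.52 Å at the transition state. The forecast of 1.74 Å for O7-C8 is 0.22 Å longer than the calculated value.

How far has each bond come at the top of the climb? By bond order is meant the Wiberg bond order in the IAO basis, by charge the IAO charge, at B3LYP-D3(BJ)/def2-SVP. The two bonds of the shift appear as N6-C8 with a bond order of 0.46 at the transition state and O7-C8 with a bond order of 0.72. The chain between them has C2-C1 with a bond order of 1.22 and C4-O7 with a bond order of 1.22, along with N6-C2 with a bond order of 1.66 and C1-C4 with a bond order of 1.58.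

What do the three atoms of the shift carry? The calculation sets N6 with a charge of -0.27 e at the reactant end of the path beside N6 with a charge of -0.17 e at the transition state. For the oxygen, the pair is O7 with a charge of -0.32 e at the reactant end of the path and O7 with a charge of -0.34 e at the transition state. The carbonyl carbon has C8 with a charge of 0.53 e at the reactant end of the path and C8 with a charge of 0.50 e at the transition state.

Last comes the shape of the path and the place of the transition state on it. Along the path the bonds change in one stage. N6-C8 stands at 43% of its change in bond order at the transition state, and O7-C8 stands at 27% of its change in bond order. On average the two forming and breaking bonds stand at 35% of their change in bond order, with a synchronicity of 0.77 at the transition state. The blind forecast that the transition state would be central does not hold: the transition state is early.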